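Let us put the two molecules on the board and read them slowly. In `COC(=O)[N-:8][N+:9](C)=[CH2:7]` the methylene carbon C7 is double-bonded to N9. N9 carries a methyl group and a formal positive charge, and it is joined to N8, which carries the methoxycarbonyl group and a formal negative charge. In `CO[CH:6]=[CH2:4]` a double bond joins C4 and C6: C6 carries the methoxy group, and C4 is a plain methylene end. The open ends on one side are C7 and N8, and on the other side C4 and C6.

Two bonds form in every case, and each product holds a five-membered ring. That leaves a fork, and we can draw both branches. If the substituted carbon meets nitrogen, C7-C4 and N8-C6 form, as in `COC(=O)[N-:8][N+:9](C)=[CH2:7].CO[CH:6]=[CH2:4]>>COC(=O)[N:8]1[N:9](C)[CH2:7][CH2:4][C@@H:6]1OC`, and the product is `COC(=O)[N:8]1[C@@H:6](OC)[CH2:4][CH2:7][N:9]1C`. If the substituted carbon meets carbon, C7-C6 and N8-C4 form, and the product is `COC(=O)[N:8]1[CH2:4][C@@H:6](OC)[CH2:7][N:9]1C`. On both branches C7-N9 drops to a single bond, and so does C4-C6. Each branch then goes by two approaches, endo and exo, and that gives four paths. The remaining products, `COC(=O)[N:8]1[C@H:6](OC)[CH2:4][CH2:7][N:9]1C` and `COC(=O)[N:8]1[CH2:4][C@H:6](OC)[CH2:7][N:9]1C`, are written with the opposite configuration at C6, but they are just the mirror images of the first two, and each path gives both enantiomers.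

Three questions go on the board. How far have the new bonds come at each transition state? How high is each barrier above the common zero? And does the reaction energy of a path go along with its barrier?

We follow each pair of new bonds by length and by progress, and throughout, bond orders are Wiberg bond orders in the IAO basis, at B3LYP-D3(BJ)/def2-SVP.

Take the endo substituted carbon at nitrogen path. The optimised structure has C7-C4 at 2.24 Å and N8-C6 at 2.46 Å at the transition state of the endo substituted carbon at nitrogen path. In the bond orders, C7-C4 stands at 33% of its change in bond order, and N8-C6 stands at 18% of its change in bond order.

Now the exo substituted carbon at carbon path, with the other pair of new bonds. Its saddle point shows C7-C6 at 2.19 Å and N8-C4 at 2.18 Å at the transition state of the exo substituted carbon at carbon path. By bond order, C7-C6 stands at 38% of its change in bond order, and N8-C4 stands at 33% of its change in bond order.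

Back to the nitrogen branch, with the exo substituted carbon at nitrogen path. Here the computed structure has C7-C4 at 2.24 Å and N8-C6 at 2.50 Å at the transition state of the exo substituted carbon at nitrogen path. By bond order, C7-C4 stands at 31% of its change in bond order, and N8-C6 stands at 14% of its change in bond order. Set side by side, C7-C4 is further along than N8-C6 at the transition state of the exo substituted carbon at nitrogen path.

That leaves the endo substituted carbon at carbon path. Its saddle point has C7-C6 at 2.26 Å and N8-C4 at 2.21 Å at the transition state of the endo substituted carbon at carbon path. By bond order, C7-C6 stands at 35% of its change in bond order, and N8-C4 stands at 31% of its change in bond order. Set side by side, at the transition state of the endo substituted carbon at carbon path, C7-C6 and N8-C4 are about equally far along.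

Where on the path do these four saddle points stand? In the calculation, the transition state is early in all four paths.

Now the heights, and a word on how we count them: unless something else is named, an energy here is an electronic energy at ωB97M-V/def2-TZVP on geometries from B3LYP-D3(BJ)/def2-SVP in the gas phase, and a barrier is counted from the separated molecules. All four paths start from the same two molecules. In the calculation, in rising order of the barrier in electronic energy above the separated molecules at ωB97M-V/def2-TZVP//B3LYP-D3(BJ)/def2-SVP in the gas phase: the exo substituted carbon at nitrogen path, 5.0 kcal/mol, and the endo substituted carbon at nitrogen path, 5.1 kcal/mol, about the same; the endo substituted carbon at carbon path, 12.1 kcal/mol, and the exo substituted carbon at carbon path, 12.6 kcal/mol, about the same.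

What about the pair with the substituted carbon at nitrogen, which differ by their endo or exo approach alone? Here the calculation has it that the barrier in electronic energy above the separated molecules at ωB97M-V/def2-TZVP//B3LYP-D3(BJ)/def2-SVP in the gas phase of the exo substituted carbon at nitrogen path and that of the endo substituted carbon at nitrogen path lie 0.1 kcal/mol apart, which counts as about the same. On that pair, the exo substituted carbon at nitrogen path and the endo substituted carbon at nitrogen path lie too close to name a winner.

Next we look across the fork, from each carbon path to the exo path at nitrogen. As computed, the barrier in electronic energy above the separated molecules at ωB97M-V/def2-TZVP//B3LYP-D3(BJ)/def2-SVP in the gas phase of the exo substituted carbon at nitrogen path lies 7.1 kcal/mol below that of the endo substituted carbon at carbon path. Likewise, the barrier in electronic energy above the separated molecules at ωB97M-V/def2-TZVP//B3LYP-D3(BJ)/def2-SVP in the gas phase of the exo substituted carbon at carbon path lies 7.6 kcal/mol above that of the exo substituted carbon at nitrogen path.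

Now the products of the four paths. From the computed energies of both sides, in rising order of the reaction energy in electronic energy between the separate, relaxed molecules of the two sides at ωB97M-V/def2-TZVP//B3LYP-D3(BJ)/def2-SVP in the gas phase: the endo substituted carbon at nitrogen path, -54.4 kcal/mol, and the exo substituted carbon at nitrogen path, -54.4 kcal/mol, about the same; the endo substituted carbon at carbon path, -48.6 kcal/mol, and the exo substituted carbon at carbon path, -48.6 kcal/mol, about the same.

Does the reaction energy go along with the barrier here?

Among the four paths, in every pair that differs in both, the lower barrier in electronic energy above the separated molecules at ωB97M-V/def2-TZVP//B3LYP-D3(BJ)/def2-SVP in the gas phase goes with the lower reaction energy between the separate, relaxed molecules of the two sides.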